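I begin with what is drawn: `c1cc(CCC(=O)O[C@@H]2[C@H]3[C@@]([OH:7])(CC[C@]3(C)CC=C(C)C2)C(C)C)ccc1O.CC([C:5](=O)[n+:3]1ccc(N2CCCC2)cc1)C.[C:9](=O)([O-:8])C>>C1(=CC[C@@]2(C)CC[C@@]([C@@H]2[C@@H](OC(CCc2ccc(O)cc2)=O)C1)([O:7][C:5](C(C)C)=O)C(C)C)C.[OH:8][C:9](C)=O.c1cc(N2CCCC2)cc[n:3]1`. Three partners stand on the left. The substrate has a seven-membered ring fused to a five-membered ring. It carries an alkene, a methyl group at the ring fusion and an ester side chain ending in a phenol. Its O7-H7 hydroxyl sits on a ring carbon that also bears an isopropyl group. That carbon has no hydrogen, so this is a tertiary alcohol. The second partner is the isobutyryl pyrrolidinopyridinium. Its acyl carbon C5 is bonded to the ring nitrogen N3, which bears the positive charge. A pyrrolidine ring stands opposite N3. The third partner is the acetate, with its negative charge on O8. On the right I read an isobutyryl ester at O7, acetic acid with the former H7 on O8, and the neutral pyridine. So O7-C5 forms, H7-O8 forms, C5-N3 breaks and O7-H7 breaks. I commit to that. As drawn, the step is an acyl transfer from an acyl pyridinium ion to an alcohol, with a carboxylate taking the proton.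

Before any number, I take up a forecast. The forecaster was shown the drawings, the bonds that change, the method and what was asked, but no number. The forecaster reasoned that acetate would have to move toward the proton and away from its best electrostatic contact with the ring. The forecaster thought this would cost energy in the gas phase. It reasoned that donation from the pyrrolidino group would make the acyl pyridinium less electrophilic and raise the barrier somewhat. The forecaster judged the largest penalty to lie in bringing a tertiary carbinol up to a carbonyl with a branched isopropyl group. The forecaster argued that acetate would be a very strong base in the gas phase. It expected the neutralising of the charges to make the reaction strongly downhill and pull the barrier down. The forecaster concluded that these effects would balance in a single figure for the barrier. The forecaster reasoned that the strongly basic acetate would have the proton transfer well advanced as the new bond formed. It pictured an alkoxide-like oxygen attacking the carbonyl. The forming O7-C5 bond should be long compared with a finished ester bond, since the branched partners would keep each other apart. The O7-H7 bond should be clearly stretched, with the proton slightly nearer O7 or roughly shared with O8.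

Now I turn to the calculation. Energies and structures rest on a neural network potential, OrbMol v2. The potential was fitted to ωB97M-V with def2-TZVPD. A small network trained on similar steps at the potential's target DFT level corrected each electronic energy. Counting starts at the minimum at the start of the path, in gas-phase electronic energy; at the reactant end the molecules form a single complex.

How high is the step? I write down a 19.7 kcal/mol barrier. The blind guess of 16.0 kcal/mol for the barrier lies 3.7 kcal/mol under the calculated value. For the overall step I note a -9.0 kcal/mol reaction energy, from start to end of the path, the products lying together as one complex. The start is one located arrangement of the partners, in one conformer, which need not be the lowest.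

Now the bonds, one at a time. Wiberg bond orders are those of GFN2-xTB.

I take C5-N3 next. I note C5-N3 measuring 1.47 Å at the path's start. Beside it I put C5-N3 measuring 1.56 Å in the transition state and a C5-N3 bond order of 0.78.

The proton's new partner is O8. I record H7-O8 measuring 1.11 Å in the transition state and an H7-O8 bond order of 0.56. Then I set down H7-O8 measuring 0.97 Å at the end of the path. Inside the acetate I find a C9-O8 bond order of 1.28 at the transition state.

Now O7-C5. I set down O7-C5 measuring 1.34 Å at the product end of the path. Then I add an O7-C5 bond order of 0.41 in the transition state. With it goes O7-C5 measuring 1.87 Å in the transition structure. The forecast of 1.75 Å for O7-C5 is 0.12 Å shorter than the calculated value.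

One bond remains, O7-H7. I note O7-H7 at 1.00 Å at the path's start. Next I read an O7-H7 bond order of 0.26 at the saddle. I pair that with O7-H7 measuring 1.34 Å in the transition state. The guess of 1.25 Å for O7-H7 is 0.09 Å shorter than the calculated value. Electronic energies contain no zero-point energy, and a hydrogen moves in this step. At the end of this path the pyridine has left the carbon; a shallow tetrahedral adduct on the way is not ruled out at the reference level.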